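Student: When someone quotes "the barrier" for this cycloaddition, which number do they mean?

Tutor: Let us begin with the drawn molecules. In `CCS/[CH:1]=[CH:2]/[CH:4]=[CH2:6]` an ethylthio group sits on C1, at one end of the four-carbon chain C1, C2, C4, C6, and C6 is an unsubstituted methylene end. In `O=C1OC(=O)[CH:3]=[CH:8]1` the carbons C3 and C8 share a double bond, and each is attached to a carbonyl carbon of the five-membered anhydride ring. The product is `CCS[C@@H:1]1[CH:2]=[CH:4][CH2:6][C@@H:8]2C(=O)OC(=O)[C@H:3]12`. To get there, C6-C8 forms and C1-C3 forms. C2-C1 drops to a single bond, C6-C4 drops to a single bond and C8-C3 drops to a single bond, while C4-C2 rises to a double bond. At the endo transition state the reacting atoms form a ring of six atoms.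

A forecaster who saw only the structures reasoned that the sulfur group feeds electron density into the four-carbon partner. It reasoned that the two carbonyl groups pull density away from C3 and C8. The forecaster thought that this pairing should make the climb easier than for unsubstituted partners, and that attraction between the partners at the saddle point should help as well. For the reaction energy, the forecaster reasoned that two pi bonds are traded for two sigma bonds, which should release a good deal of energy.

Now we need a convention: barriers are counted from the separated molecules; unless something else is named they are given in electronic energy, in the gas phase, at ωB97M-V/def2-TZVP//B3LYP-D3(BJ)/def2-SVP. With it, the saddle point has a 10.0 kcal/mol barrier in electronic energy above the separated molecules at ωB97M-V/def2-TZVP//B3LYP-D3(BJ)/def2-SVP in the gas phase. On that number, the blind forecast of 12.0 kcal/mol for the barrier in electronic energy above the separated molecules at ωB97M-V/def2-TZVP//B3LYP-D3(BJ)/def2-SVP in the gas phase came out 2.0 kcal/mol too high, which counts as a hit. The product side comes with a -44.2 kcal/mol reaction energy in electronic energy between the separate, relaxed molecules of the two sides at ωB97M-V/def2-TZVP//B3LYP-D3(BJ)/def2-SVP in the gas phase. The blind forecast of -36.0 kcal/mol for the reaction energy in electronic energy between the separate, relaxed molecules of the two sides at ωB97M-V/def2-TZVP//B3LYP-D3(BJ)/def2-SVP in the gas phase came out 8.2 kcal/mol too high.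

The next question is where the count starts. The two molecules can form a complex on the way to the saddle point, and from that zero the calculation finds a 15.6 kcal/mol barrier in electronic energy above the complex of the two partners at ωB97M-V/def2-TZVP//B3LYP-D3(BJ)/def2-SVP in the gas phase.

Then comes the level of theory, with the geometries left as they are: on the geometries optimised at B3LYP-D3(BJ)/def2-SVP, the saddle point's and those of the minima on both sides, the barrier in electronic energy above the separated molecules in the gas phase comes to 1.7 kcal/mol at B3LYP-D3(BJ)/def2-SVP, 6.2 kcal/mol at M06-2X/6-311+G(d,p), 9.0 kcal/mol at M06-2X/def2-TZVP, 11.3 kcal/mol at ωB97X-D/def2-TZVP and 10.0 kcal/mol at ωB97M-V/def2-TZVP. Against the geometry's own level, going from B3LYP-D3(BJ)/def2-SVP to M06-2X/6-311+G(d,p)//B3LYP-D3(BJ)/def2-SVP, in electronic energy in the gas phase, raises the barrier, counted from the separated molecules, by 4.5 kcal/mol. With the other basis set, going from B3LYP-D3(BJ)/def2-SVP to M06-2X/def2-TZVP//B3LYP-D3(BJ)/def2-SVP, in electronic energy in the gas phase, raises the barrier, counted from the separated molecules, by 7.3 kcal/mol. Likewise, going from B3LYP-D3(BJ)/def2-SVP to ωB97X-D/def2-TZVP//B3LYP-D3(BJ)/def2-SVP, in electronic energy in the gas phase, raises the barrier, counted from the separated molecules, by 9.5 kcal/mol.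

The medium is what remains. For acetonitrile, going from the gas phase to the SMD (solvation model based on density) continuum model of acetonitrile at B3LYP-D3(BJ)/def2-SVP, in electronic energy, moves the barrier, counted from the separated molecules, by 0.2 kcal/mol, which counts as about the same. For toluene, going from the gas phase to the SMD (solvation model based on density) continuum model of toluene at B3LYP-D3(BJ)/def2-SVP, in electronic energy, moves the barrier, counted from the separated molecules, by 0.5 kcal/mol, which counts as about the same.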